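`C[CH3:1].C[C:6](N)(N)[CH:5]=O`

Four atoms make up the ring in which the bonds change: C1, H1, C6 and C5. C1 is a carbon of the hydrocarbon partner and carries H1. C6 is the carbon with the two amino groups and a methyl group, and C5 is the aldehyde carbon joined to it. Four bonds are involved: C1-H1 breaks, C6-C5 breaks, C6-H1 forms and C5-C1 forms. H1 moves over to C6, and C5 moves over to C1.

Both reactions use `C[C:6](N)(N)[CH:5]=O`. The hydrogen member starts from `C[CH3:1]`, the methyl member from `C[CH2:1]C`. The one difference is the group on C1, hydrogen or methyl, and it sits directly on an atom that loses one bond and gains another. What does that group do to the barrier? And what does it do at the transition state, to the four bonds and to the two carbons that end up joined?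

Energies are given in electronic energy at ωB97M-V/def2-TZVP//B3LYP-D3(BJ)/def2-SVP in the gas phase, unless something else is named, and a barrier is counted from the complex of the two partners. In the calculation, going from the hydrogen member to the methyl member lowers the barrier in electronic energy above the complex of the two partners at ωB97M-V/def2-TZVP//B3LYP-D3(BJ)/def2-SVP in the gas phase by 1.1 kcal/mol, from 81.7 kcal/mol to 80.6 kcal/mol.

Now the transition states. The charges are IAO charges and the bond orders are of Wiberg's kind, in the IAO basis, at B3LYP-D3(BJ)/def2-SVP. Take C1-H1, the bond that breaks at the changed carbon. At the transition state of the hydrogen member, C5-C1 is less advanced than C1-H1, and C1-H1 is further along than C6-C5 at the transition state of the hydrogen member. Set against the new bond at C6, C1-H1 is further along than C6-H1 at the transition state of the hydrogen member. Next comes the partner `C[CH2:1]C`. At the transition state of the methyl member, C5-C1 is less advanced than C1-H1, and at the transition state of the methyl member, C1-H1 is further along than C6-C5. Set against the new bond at C6, C1-H1 is further along than C6-H1 at the transition state of the methyl member.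

Then C5-C1, the new bond at the changed carbon. At the transition state of the hydrogen member, C5-C1 is further along than C6-H1, and at the transition state of the methyl member, C5-C1 is further along than C6-H1. Then C6-C5, the bond that breaks at the aldehyde carbon. C6-C5 is further along than C6-H1 at the transition state of the hydrogen member, and at the transition state of the methyl member, C6-H1 is less advanced than C6-C5. C6-C5 and C5-C1 are about equally far along at the transition state of the hydrogen member.

Where does each saddle point sit on the path? The transition state is central in both members. Across the whole ring, the two members are about the same in the mean share of their change in bond order that the four forming and breaking bonds have made, the charge on H1, the charge on C6 and the synchronicity, all at the transition state.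

What about the two carbons of the new bond? The charge on C1 at the transition state of the hydrogen member, -0.29 e, is more negative than that at the transition state of the methyl member, -0.13 e. At the other end of that bond, the charge on C5 at the transition state of the hydrogen member, 0.13 e, is more positive than that at the transition state of the methyl member, 0.10 e.

Now the products. The reaction energy in electronic energy between the minima at the two ends of the path at ωB97M-V/def2-TZVP//B3LYP-D3(BJ)/def2-SVP in the gas phase for the hydrogen member, -0.4 kcal/mol, and that for the methyl member, -1.1 kcal/mol, are about the same.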